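`CO[C@H]1C[C@@H:4]2[C:1](=O)[O:2][C@H:6]1[CH:9]=[CH:5]2`

C4-C1 and C6-O2 are the bonds to watch in `CO[C@H]1C[C@@H:4]2[C:1](=O)[O:2][C@H:6]1[CH:9]=[CH:5]2>>O=[C:1]=[O:2].CO[C@H]1C[CH:4]=[CH:5][CH:9]=[CH:6]1`.

As drawn, from left to right, this step is a retro-Diels-Alder loss of carbon dioxide from the bicyclic adduct of a 2-pyrone and an alkene.

The left side is one molecule, `CO[C@H]1C[C@H:4]2[CH:5]=[CH:9][C@@H:6]1[O:2][C:1]2=O`, a bicyclic lactone with C4 and C6 as its bridgehead carbons. One bridge runs through the lactone atoms C1 and O2, and C1 also carries a carbonyl oxygen. Another bridge is the double bond C5-C9. The remaining bridge has two carbons: a methylene carbon attached to C4 and a carbon bearing a methoxy group attached to C6. Each bridgehead carries one hydrogen. The right side is two molecules. One is carbon dioxide, `O=[C:1]=[O:2]`, built from C1, O2 and the carbonyl oxygen. The other is `CO[C@@H]1[CH:6]=[CH:9][CH:5]=[CH:4]C1`, a six-membered carbon ring with a methoxy group and two conjugated double bonds. C4-C1 breaks and C6-O2 breaks, and no bond joins a new pair of atoms. C4-C5 rises to a double bond, and C9-C6 rises to a double bond. C5-C9 drops to a single bond. O2-C1 rises to a double bond in carbon dioxide.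

Reaction energies are differences between the separate, relaxed molecules of the two sides; the two levels differ in how the energy is computed, not in the structures: the geometries are those of B3LYP-D3(BJ)/def2-SVP; electronic energies in the gas phase are used throughout. For this step the calculation gives a reaction energy of -7.9 kcal/mol at B3LYP/def2-SVP and of -2.2 kcal/mol at B3LYP-D3(BJ)/def2-SVP, a shift of +5.7 kcal/mol. In this class, with 384 steps counted, shifts run from +5.5 kcal/mol to +7.2 kcal/mol in eight cases of ten, with a median of +6.2 kcal/mol; among those counted, this step lies inside that span. As to a further step of the class, the class's rule gives that step's reaction energy at B3LYP-D3(BJ)/def2-SVP as the one at B3LYP/def2-SVP plus 6.2 kcal/mol, usually to within 1.0 kcal/mol, as far as that span reaches from the median; such a margin covers the move from one level to the other and says nothing of the error left at the second. On this step: -7.9 kcal/mol plus 6.2 kcal/mol gives -1.7 kcal/mol; the calculation at B3LYP-D3(BJ)/def2-SVP has -2.2 kcal/mol; the two values lie 0.5 kcal/mol apart, inside the margin.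

How often such an estimate holds was counted on some computed cases of the class; for further cases it may hold less often.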